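Which groups sit on the reacting atoms? In `CC/[N:7]=[C:9](\C)[O:3][C:1](=O)c1ccc(F)cc1>>CC[N:7]([C:9](C)=[O:3])[C:1](=O)c1ccc(F)cc1`, N7 carries an ethyl group and a double bond to C9. C9 carries a methyl group, and O3 links it to C1, a carbonyl carbon bearing a para-fluorophenyl ring.

Which bonds change? N7-C1 forms and O3-C1 breaks. C9-N7 drops to a single bond and C9-O3 rises to a double bond. As drawn, from left to right, this step is a Mumm rearrangement.

How hard should the attack be? The forecaster reasoned that the lone pair on N7 would attack C1 through a cyclic arrangement of N7, C9, O3 and C1. It thought that the poor angle of approach should keep the barrier above that of a free intermolecular aminolysis. It reasoned that the tether should spare any search for a partner, and it expected the ethyl group to make N7 a respectable nucleophile. It expected the para-fluorophenyl ring to activate C1 slightly. It assumed that the new carbonyl on C9 would assist the departure of O3.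

What should the exchange of bonds be worth? The forecaster reasoned that the new pair of bonds should be a clear gain over the old pair. It argued that a carbonyl bond would be worth considerably more than an imine bond. It expected competition between the two carbonyls on one nitrogen to give some of that gain back.

How high is the barrier? Energies now enter, and here the level is ωB97M-V/def2-TZVP//B3LYP-D3(BJ)/def2-SVP in the gas phase, energies are told in electronic energy and a barrier is measured from the reactant at its lowest located minimum, save where something else is named. The calculation finds a barrier of 22.0 kcal/mol at ωB97M-V/def2-TZVP//B3LYP-D3(BJ)/def2-SVP in the gas phase, in electronic energy, above the reactant at its lowest located minimum. The blind forecast of 28.0 kcal/mol for the barrier in electronic energy above the reactant at its lowest located minimum at ωB97M-V/def2-TZVP//B3LYP-D3(BJ)/def2-SVP in the gas phase was 6.0 kcal/mol too high.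

What do other levels make of the same saddle point? The barrier in electronic energy above the reactant at its lowest located minimum in the gas phase, always with the saddle point and the minima on both sides as optimised at B3LYP-D3(BJ)/def2-SVP, comes to 20.9 kcal/mol at B3LYP-D3(BJ)/def2-SVP, 20.9 kcal/mol at B3LYP-D3(BJ)/6-31G(d), 20.8 kcal/mol at B3LYP-D3(BJ)/def2-TZVP and 22.0 kcal/mol at ωB97M-V/def2-TZVP. Starting from the level of the geometries, in electronic energy in the gas phase, the change from B3LYP-D3(BJ)/def2-SVP to B3LYP-D3(BJ)/6-31G(d)//B3LYP-D3(BJ)/def2-SVP moves the barrier, counted from the reactant at its lowest located minimum, by 0.0 kcal/mol: the two values count as about the same. Likewise, in electronic energy in the gas phase, the change from B3LYP-D3(BJ)/def2-SVP to B3LYP-D3(BJ)/def2-TZVP//B3LYP-D3(BJ)/def2-SVP moves the barrier, counted from the reactant at its lowest located minimum, by 0.1 kcal/mol: the two values count as about the same.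

Where does the step lead? The path closes with a reaction energy of -14.5 kcal/mol at ωB97M-V/def2-TZVP//B3LYP-D3(BJ)/def2-SVP in the gas phase, in electronic energy, between the minima at the two ends of the path. The geometry's own level gives a reaction energy of -16.1 kcal/mol at B3LYP-D3(BJ)/def2-SVP in the gas phase, in electronic energy, between the minima at the two ends of the path. The calculation also holds a reaction energy of -13.7 kcal/mol at ωB97M-V/def2-TZVP//B3LYP-D3(BJ)/def2-SVP in the gas phase, in electronic energy, between the reactant and the product, each at its lowest located minimum. The blind forecast of -15.0 kcal/mol for the reaction energy in electronic energy between the reactant and the product, each at its lowest located minimum at ωB97M-V/def2-TZVP//B3LYP-D3(BJ)/def2-SVP in the gas phase was 1.3 kcal/mol too low, which counts as a hit.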